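`[CH:7]#[N+:9][CH2-:8].C[C:6]#[C:5]c1ccoc1>>C[C:6]1=[C:5](c2ccoc2)[CH:7]=[N:9][CH2:8]1`

`Fc1ccc([C:7]#[N+:9][CH2-:8])cc1.C[C:6]#[C:5]c1ccoc1>>C[C:6]1=[C:5](c2ccoc2)[C:7](c2ccc(F)cc2)=[N:9][CH2:8]1`

Read from left to right, both reactions drawn here are of one class: each is a 1,3-dipolar cycloaddition of a nitrile ylide to an alkyne.

The single change between the two structures is the group on C7: a hydrogen atom in the hydrogen member, a 4-fluorophenyl group in the 4-fluorophenyl member. That group stands directly on an atom that gains a bond, and its fluorine sits on the ring carbon para to C7. Everything else in the drawings is shared. The nitrile ylide is a chain of three atoms, C7, N9 and C8: C7 is joined to N9 by a triple bond, N9 carries the formal positive charge, and the methylene end C8 carries the formal negative charge. The alkyne partner, the same molecule in both members, has C5 and C6 as its triply bonded carbons; C5 bears a furan ring, attached through a ring carbon that has no bond to the oxygen, and C6 bears a methyl group. In both members two bonds form, C7-C5 and C8-C6, and no bond breaks in the drawing. C5-C6, a triple bond in the alkyne, stands as a double bond in the product. Each product is a five-membered ring of four carbons and one nitrogen. In it, C5 and C6 keep the furan ring and the methyl group, C8 is a methylene carbon between C6 and N9, and C7 holds its group and a double bond to N9.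

The level and the medium stay the same throughout: B3LYP-D3(BJ)/def2-SVP, in the gas phase; both kinds of energy are asked on one set of geometries, optimised at B3LYP-D3(BJ)/def2-SVP, with the harmonic frequencies from there; gaps of 1.0 kcal/mol or less are left uncalled; both members' barriers are counted from the separated molecules; the zero-point-corrected energy is the electronic energy plus the zero-point energy of the harmonic vibrations.

In electronic energy the barrier is 10.2 kcal/mol for the hydrogen member and 7.2 kcal/mol for the 4-fluorophenyl member: the two lie 3.0 kcal/mol apart, and the 4-fluorophenyl member has the lower barrier.

The hydrogen member's barrier stands at 11.4 kcal/mol and the 4-fluorophenyl member's at 8.0 kcal/mol in the zero-point-corrected energy, a gap of 3.4 kcal/mol with the 4-fluorophenyl member as the lower.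

With the change of the kind of energy the hydrogen member's barrier moves by +1.2 kcal/mol and the 4-fluorophenyl member's by +0.8 kcal/mol; the gap, the 4-fluorophenyl member's barrier less the hydrogen member's, goes from -3.0 kcal/mol to -3.4 kcal/mol: a move of 0.4 kcal/mol.

Among 136 counted pairs that 153 reactions of the class form, barriers move by 0.9 kcal/mol in the median, gaps by 0.2 kcal/mol, each taken without its sign; in eight of ten pairs the gap moves by 0.4 kcal/mol at most; among the 99 pairs with a called gap in electronic energy the order is the same in the zero-point-corrected energy for 94, the other way round for none and too close to call for 5; this pair is one of those counted.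

As for a further pair of this class, the estimate of the gap in the zero-point-corrected energy is the gap in electronic energy, to within 0.4 kcal/mol in eight cases of ten; a barrier by itself moves by 0.9 kcal/mol in the median, at least twice as far as a gap (0.2 kcal/mol); what is counted is how the change of the kind of energy carries through a pair, not the error of the harmonic treatment.

This pair's gap moves by 0.4 kcal/mol, within the 0.4 kcal/mol that eight of ten keep; the order of the two holds, with the 4-fluorophenyl member the lower in electronic energy as in the zero-point-corrected energy.

How often such an estimate holds was counted on some computed cases of the class; for further cases it may hold less often.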